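`CC(=O)[CH:5]=[N+:1]=[N-:4].CC[C:2](C)=[CH2:9]`

The ring of atoms in which the bonds change holds five atoms, C5, N1, N4, C9 and C2, and the step is drawn as `CC(=O)[CH:5]=[N+:1]=[N-:4].CC[C:2](C)=[CH2:9]>>CC[C@:2]1(C)[C@@H:5](C(C)=O)[N:1]=[N:4][CH2:9]1`. The step drawn here, read from left to right, is a 1,3-dipolar cycloaddition of a diazo compound to an alkene. The left side has two molecules. The diazo compound is a chain of C5, N1 and N4, with a formal positive charge on N1 and a formal negative charge on N4; C5 carries one hydrogen and an acetyl group. The alkene has its double bond between C2 and C9: C9 is a methylene end, and C2 carries a methyl and an ethyl group. The right side has one molecule, a five-membered ring with no formal charges. Two bonds form: C5-C2 joins the carbon of the diazo compound to the substituted alkene carbon, and N4-C9 joins the terminal nitrogen to the methylene end. C5-N1 drops to a single bond, and C2-C9 drops to a single bond. The one double bond of the ring lies between N1 and N4. In the product C2 is a quaternary carbon, and C2 and C5 are stereocentres whose configurations the drawing fixes. The geometries, the harmonic frequencies and the energies all come from one level, B3LYP-D3(BJ)/def2-SVP in the gas phase; both reaction energies are taken between the separate, relaxed molecules of the two sides, the reactant side's energy being taken off the product side's; in this class two molecules become one. The correction of this step is +4.5 kcal/mol: its reaction energy is -23.9 kcal/mol in electronic energy and -19.4 kcal/mol with zero-point energy. Zero-point energy is what vibrations hold even at absolute zero; where two molecules join, part of their translation and rotation turns into new vibrations, which add to the product side's zero-point energy. Across all classes, over 22,029 computed steps in which two molecules become one (none larger than 28 non-hydrogen atoms), the corrections centre on a median of +4.5 kcal/mol, with four in five between +3.4 kcal/mol and +5.6 kcal/mol; for a step whose class is not counted, that gives: electronic reaction energy plus 4.5 kcal/mol, margin 1.1 kcal/mol. That count is mostly of cycloadditions, though, and a whole class of any kind can lie outside its margin. +4.9 kcal/mol is the median correction of 719 counted steps of this one class; four in five of them lie from +4.1 kcal/mol to +5.6 kcal/mol; this step lies inside that range. The finer rule puts the reaction energy with zero-point energy of a further step of the class at its electronic reaction energy plus 4.9 kcal/mol, margin 0.8 kcal/mol, that range's farthest reach from its median; the margins told here describe the correction's spread, not the reaction energy's accuracy. On this step the rule by the count of molecules gives -19.4 kcal/mol, which is the computed value to the tenth. The class's rule, worked likewise: -23.9 kcal/mol plus 4.9 kcal/mol gives -19.0 kcal/mol, 0.4 kcal/mol from the computed -19.4 kcal/mol, inside the class's margin of 0.8 kcal/mol; on this step the rule by the count of molecules is the closer of the two.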